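The forecaster's first thought, and we write it at the top of the board, was that formamide would slot its carbonyl group into the bond between the vinylic carbon and the hydrazine nitrogen. Here are the two reactants, `C=[C:5](C)[NH:7]N` and `N[CH:4]=[O:9]`, and here is the one product, `C=[C:5](C)[O:9][C@H:4](N)[NH:7]N`. Reading the drawings ourselves: N7-C4 forms, C5-O9 forms, N7-C5 breaks, and C4-O9 drops to a single bond. The four reacting atoms, C5, N7, C4 and O9, make a ring of four at the transition state.

What did the forecaster make of the height of the barrier? The forecaster reasoned that a ring this small would be costly to close. It reasoned that replacing a group at a vinylic carbon should be difficult. The forecaster argued that the nitrogen lone pair would be conjugated with the alkene, and that this would stiffen the bond that has to break. The forecaster judged formamide a poor electrophile, since its amino group was thought to feed the carbonyl group. Some relief was expected from the nitrogen lone pair reaching for the carbonyl carbon, and from the neighbouring methylene carbon, which could take up charge as oxygen arrives. Even with that help the forecaster expected the barrier to remain large.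

On the look of the saddle point, the forecaster thought that the product would have given up the stabilisation of the amide and the carbonyl double bond. From that the forecaster concluded that the transition state should be displaced toward the product. The breaking carbon-nitrogen bond was expected to be clearly stretched, and the new carbon-oxygen bond was expected to be partly made.

The RGD1 data set gives the saddle point and the energies: electronic energies at B3LYP-D3/TZVP in the gas phase, each side as the set optimised it, each molecule on its own. Ours, on the set's geometries, are the bond orders (Wiberg, IAO basis) and the IAO charges, at B3LYP-D3(BJ)/def2-SVP. The set assigned the saddle point to this reaction with a trained classifier, and it reports no path followed from it at a DFT level.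

We go round the ring bond by bond. For the new bond from nitrogen to the carbonyl carbon, the optimised saddle point has N7-C4 at 1.54 Å at the transition state, with a bond order of 0.84 for N7-C4. Next we look at the oxygen side, where the geometry shows C5-O9 at 1.75 Å. The forecast of 1.85 Å for C5-O9 is 0.10 Å longer than the calculated value and counts as a hit. Then the bond that breaks, which stands as N7-C5 at 1.72 Å. For this length, the forecast of 1.95 Å for N7-C5 is 0.23 Å longer than the calculated value.

How far has each bond come in bond order? N7-C4 has made 85% of its change in bond order. In the same measure, C5-O9 has made 51% of its change in bond order, and N7-C5 has made 45% of its change in bond order. On average the three forming and breaking bonds stand at 60% of their change in bond order. On the position of the saddle point: the blind forecast that the transition state would be late holds: the transition state is late.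

Now we turn to the energies. The product side comes with a reaction energy of 7.0 kcal/mol. For the way back the data set has a 50.4 kcal/mol reverse barrier above the product. In the forward direction we write up a barrier of 57.4 kcal/mol above the separate reactants. Against that figure, the blind forecast of 60.0 kcal/mol for the barrier lies 2.6 kcal/mol over the calculated value.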